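Two new bonds have to be made in `[cH:11]1[cH:4][n:10][n:2][cH:3][n:7]1.CC(=O)[C:6](C)=[CH2:8]>>CC(=O)[C@:6]1(C)[C@@H:3]2[N:2]=[N:10][C@@H:4]([CH:11]=[N:7]2)[CH2:8]1`, C4-C8 and C3-C6, and the list of bonds to break outright is empty. As drawn, from left to right, this step is a Diels-Alder reaction of an azine with an alkene.

Read the partners one at a time. The ring `[cH:11]1[cH:4][n:10][n:2][cH:3][n:7]1` is six-membered, with three nitrogens and three carbons. N10 and N2 are neighbours, and N7 stands apart from them. C3 stands between N2 and N7, C4 stands between N10 and C11, and these two carbons face each other across the ring. The alkene `[CH2:8]=[C:6](C)C(C)=O` has an unsubstituted methylene end, C8, and a second end, C6, that carries a methyl group and an acetyl group. The acetyl group is on the list of changing bonds nowhere; it is carried along on C6.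

Now the other side, `CC(=O)[C@@:6]1(C)[CH2:8][C@@H:4]2[CH:11]=[N:7][C@H:3]1[N:2]=[N:10]2`. C3 and C4 are bridgeheads, joined by three two-atom bridges: N2 and N10, N7 and C11, C6 and C8. C3 keeps its hydrogen and has C6 as a new neighbour. C4 keeps its hydrogen and has C8 as a new neighbour. C6 ends up with four carbon neighbours.

By bond order is meant the Wiberg bond order in the IAO basis, by charge the IAO charge. Comparing the two drawn sides, the remaining changes are all changes of order. N10-N2 rises to a double bond. C11-N7 rises to a double bond. C8-C6 drops to a single bond. C4-N10, N2-C3, C11-C4 and C3-N7 all drop to single bonds.

Open questions for this step. Where on the path does the transition state lie? How high is it? How do the two ends of the path compare in energy? Do C4-C8 and C3-C6 change together, or one after the other?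

What follows is electronic energy at B3LYP-D3(BJ)/def2-SVP in the gas phase wherever nothing else is named, with each barrier counted from the complex of the two partners.

The thing to look at is the pair of contacts between the partners, C4-C8 and C3-C6. At 3% of the stretch of the path in which the bonds change the electronic energy at B3LYP-D3(BJ)/def2-SVP in the gas phase is 9.3 kcal/mol above the complex of the two partners, with C4-C8 at 2.57 Å (bond order 0.07), C3-C6 at 2.69 Å (0.04).

Next, the top of the profile, and where it stands on the path. The transition state comes at 53% of the stretch of the path in which the bonds change, and judged by how far the bond changes have come, the transition state is central.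

How high is that top? The calculation gives a 23.2 kcal/mol barrier in electronic energy above the complex of the two partners at B3LYP-D3(BJ)/def2-SVP in the gas phase. Beside it stands a 24.9 kcal/mol barrier in electronic energy above the complex of the two partners at ωB97M-V/def2-TZVP//B3LYP-D3(BJ)/def2-SVP in the gas phase.

Now the same two contacts at the saddle point itself. At 53% of the stretch of the path in which the bonds change the electronic energy at B3LYP-D3(BJ)/def2-SVP in the gas phase is 23.2 kcal/mol above the complex of the two partners, with C4-C8 at 2.02 Å (bond order 0.48), C3-C6 at 2.23 Å (0.33).

At 53% of that stretch the path is not yet at its end: the energy there lies 25.3 kcal/mol above the minimum at the product end of the path. The step comes out with a -2.1 kcal/mol reaction energy in electronic energy between the minima at the two ends of the path at B3LYP-D3(BJ)/def2-SVP in the gas phase.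

And do C4-C8 and C3-C6 change together, or one after the other? Along the path the bonds change in one stage. C4-C8 reaches half of its change at 52% of the stretch of the path in which the bonds change, and C3-C6 reaches half of its change at 64% of that stretch. For steps of this kind the more reliable ωB97M-V/def2-TZVP puts the reaction energy about 6 kcal/mol lower than B3LYP-D3(BJ)/def2-SVP does, which would make it about -8 kcal/mol for this step.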